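At the reactant end of the path stands `C=[C:2]([NH:1][NH:8]O)[CH3:5]`, with every bond still as drawn. C2 is an alkene carbon that carries three things: a terminal methylene group, the methyl carbon C5, and the nitrogen N1. N1 is bonded on to N8, and N8 holds a hydroxyl group and the hydrogen H8. The products are methane, `[CH4:5]`, and the fragment `C=[C-:2]/[NH+:1]=[N:8]\O`, in which C2 is drawn with a negative and N1 with a positive formal charge.

Setting the two sides against each other gives the list of changes. C5-C2 breaks, and the methyl group leaves the carbon skeleton. N8-H8 breaks, and N8 gives up its hydrogen. C5-H8 forms, which completes the methane. N8-N1, single in the reactant, rises to a double bond in the product. The atoms C5, C2, N1, N8 and H8 follow one another in a closed loop, and at the transition state the reacting atoms form a ring of five atoms.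

Three questions are open. Where on the path does the transition state lie? Do the bonds change in one stage or in several? How high is the barrier?

Some conventions are needed to read the path: the level is B3LYP-D3(BJ)/def2-SVP in the gas phase and the energies are given in electronic energy, unless something else is named; a barrier is counted from the minimum at the reactant end of the path. Likewise, the charges are IAO charges and the bond orders are of Wiberg's kind, in the IAO basis.

The walk along the path starts with the methyl carbon, with its distance to C2 on one side and to H8 on the other, while the hydrogen is held against N8. In the calculation, 24% into the stretch of the path in which the bonds change, the electronic energy at B3LYP-D3(BJ)/def2-SVP in the gas phase stands at 59.1 kcal/mol above the minimum at the reactant end of the path; C5-H8 is 1.87 Å long (bond order 0.06), C5-C2 is 2.04 Å long (0.82), N8-H8 is 1.01 Å long (0.84).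

The next thing to look at is the hydrogen H8 itself, which stands between N8 and C5, and the two bond orders that it shares out between them. The place to look is the top of the energy profile, and the transition state comes at 56% of the stretch of the path in which the bonds change. There, 56% into the stretch of the path in which the bonds change, the electronic energy at B3LYP-D3(BJ)/def2-SVP in the gas phase stands at 90.1 kcal/mol above the minimum at the reactant end of the path; C5-H8 is 1.31 Å long (bond order 0.55), C5-C2 is 2.25 Å long (0.35), N8-H8 is 1.40 Å long (0.38). As to its character, judged by how far the bond changes have come, the transition state is late.

How are the changes spread over the path? For the bond that is made, C5-H8 is half changed at 54% of the stretch of the path in which the bonds change. For the two bonds that are given up, C5-C2 is half changed at 50% of that stretch, and N8-H8 is half changed at 54% of that stretch. On the number of stages, along the path the bonds change in one stage.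

There remains the height of the climb. The path's own profile yields a barrier of 90.1 kcal/mol in electronic energy above the minimum at the reactant end of the path at B3LYP-D3(BJ)/def2-SVP in the gas phase. A single-point energy on the same geometries gives a barrier of 94.2 kcal/mol in electronic energy above the minimum at the reactant end of the path at ωB97M-V/def2-TZVP//B3LYP-D3(BJ)/def2-SVP in the gas phase.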